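`Br[C:1]#[N+:2][O-:4].O=C1CCC[C:5](Cl)=[CH:8]1`

Question: what does replacing the hydrogen on C1 by bromine do to the barrier and to the transition state of this ring closure?

Both reactions use one and the same partner, `O=C1[CH:8]=[C:5](Cl)CCC1`, a six-membered ring with a ketone group, a carbon-carbon double bond C5-C8 and a chlorine atom on C5. In both, the other partner is a chain of three atoms, C1, N2 and O4, with a formal positive charge on N2 and a formal negative charge on O4. In both, C1-C5 forms and O4-C8 forms, and the reacting atoms make a ring of five atoms at the transition state. The bromo member reads `Br[C:1]#[N+:2][O-:4].O=C1CCC[C:5](Cl)=[CH:8]1>>O=C1CCC[C@@:5]2(Cl)[C:1](Br)=[N:2][O:4][C@@H:8]12`, and the hydrogen member reads `[CH:1]#[N+:2][O-:4].O=C1CCC[C:5](Cl)=[CH:8]1>>O=C1CCC[C@:5]2(Cl)[CH:1]=[N:2][O:4][C@H:8]12`.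

The one change sits on C1, an atom that takes up a new bond: `[O-][N+]#CBr` carries bromine there and `C#[N+][O-]` carries hydrogen. What happens to the barrier? How long are the two new bonds at each transition state? Where does each step end?

For the energies, the level is ωB97M-V/def2-TZVP//B3LYP-D3(BJ)/def2-SVP in the gas phase and the energies are given in electronic energy, unless something else is named; a barrier is counted from the separated molecules. In the calculation, from the hydrogen member to the bromo member the barrier in electronic energy above the separated molecules at ωB97M-V/def2-TZVP//B3LYP-D3(BJ)/def2-SVP in the gas phase goes down by 2.6 kcal/mol, from 19.2 kcal/mol to 16.6 kcal/mol.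

Now the transition states. The varied group stands on C1. The bond to ask about at once is C1-C5. The optimised structures show that C1-C5 at the transition state of the bromo member, 2.18 Å, is longer than that bond at the transition state of the hydrogen member, 2.10 Å. The other new bond, at the opposite end of the three-atom chain, is O4-C8, and here O4-C8 at the transition state of the hydrogen member, 2.37 Å, is longer than that bond at the transition state of the bromo member, 2.30 Å.

How far have these bonds come? As a convention, bond orders are Wiberg bond orders in the IAO basis, at B3LYP-D3(BJ)/def2-SVP. By this measure, the two members are about the same in the share of its change in bond order that C1-C5 has made and the share of its change in bond order that O4-C8 has made, all at the transition state. As for the position along the path, the transition state is early in both members.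

Next comes the end of the step. For the two products, the reaction energy in electronic energy between the separate, relaxed molecules of the two sides at ωB97M-V/def2-TZVP//B3LYP-D3(BJ)/def2-SVP in the gas phase for the hydrogen member, -39.8 kcal/mol, is higher than that for the bromo member, -48.0 kcal/mol.

The geometries were optimised with a method of their own, and on that surface the barrier in electronic energy above the separated molecules at B3LYP-D3(BJ)/def2-SVP in the gas phase for the bromo member, 11.4 kcal/mol, is lower than that for the hydrogen member, 14.1 kcal/mol.

And the bond lengths at the transition state, set beside the barrier?

In this pair the lower barrier in electronic energy above the separated molecules at ωB97M-V/def2-TZVP//B3LYP-D3(BJ)/def2-SVP in the gas phase goes with the shorter O4-C8 distance at the transition state.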